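`CC(C)[C:5](C)=[C:9]=O.CC(C)[CH:8]=[O:4]`

As drawn, an isopropyl group and a methyl group sit on C5 of the ketene `CC(C)[C:5](C)=[C:9]=O`, and C5 carries no hydrogen. C5 is double-bonded to C9, and C9 has only one other neighbour, a terminal oxygen, to which it is also double-bonded. No group of any kind sits on C9. The aldehyde `CC(C)[CH:8]=[O:4]` has an isopropyl group and one hydrogen on C8, and C8 is double-bonded to O4. Next to C5 and next to C8 there is the branching carbon of an isopropyl group, which bears two methyl groups and one hydrogen.

The two molecules combine into a single product, `CC(C)[C@@:5]1(C)[C:9](=O)[O:4][C@@H:8]1C(C)C`, and no atom is lost. C5-C8 forms between the end carbon of the ketene and the carbonyl carbon of the aldehyde. C9-O4 forms between the central carbon of the ketene and the aldehyde oxygen. C5-C9 drops to a single bond, and C8-O4 drops to a single bond.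

The product holds a four-membered ring of three carbons and one oxygen. Going round it, C5 is bonded to C9, C9 to O4, O4 to C8, and C8 back to C5. C5 keeps its isopropyl and methyl groups and now has four carbon neighbours. C8 keeps its isopropyl group and its hydrogen, so the two isopropyl groups stand on neighbouring ring atoms. C9 keeps the terminal oxygen as a carbonyl group inside a cyclic ester, with O4 as the ester oxygen. Both C5 and C8 are drawn as stereocentres, each with a defined configuration.

As drawn, this reaction is a [2+2] cycloaddition of a ketene with a carbonyl compound to a beta-lactone; a card of that class is counted over 32 such reactions that we have computed ourselves, each with a path that joins its two ends; all of them pair a disubstituted ketene with an aliphatic aldehyde, and vary in the second group, beside methyl, on the ketene's end carbon and in the group on the aldehyde's carbonyl carbon; of this reaction the same holds, and the card was counted without it. At ωB97M-V/def2-TZVP//B3LYP-D3(BJ)/def2-SVP in the gas phase, all energies are electronic; a barrier counts from the separated molecules. The card's barriers have a median of 22.8 kcal/mol, which is the card's estimate for this reaction; eight of ten lie between 16.3 kcal/mol and 26.7 kcal/mol. Tried on its own members, each left out in turn, the median of the others misses the calculated barrier by 3.5 kcal/mol on the mean; 25% of these estimates lie within two kcal/mol. This reaction's calculated barrier is 24.7 kcal/mol. Against the card's middle eight tenths this barrier lies inside the span. The estimate is 1.9 kcal/mol too low; this miss is smaller than the card's mean error, 3.5 kcal/mol. At the saddle point, C5-C8 measures 2.13 Å to 2.56 Å in eight of ten of the card's reactions; the estimate, their median, is 2.35 Å, the calculated length 2.31 Å, 0.04 Å apart; C9-O4 measures 1.66 Å to 2.14 Å in eight of ten of the card's reactions; the estimate, their median, is 1.85 Å, the calculated length 1.86 Å, 0.01 Å apart. Which of the two forming bonds is the longer, the estimate has right: C5-C8. As judged by how far its bonds have changed, the saddle point is early.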